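The step `Fc1ccc([C:9]#[N+:4][N-:8][CH:3]=[CH2:2])cc1>>Fc1ccc([C:9]2=[N:4][N:8]=[CH:3][CH2:2]2)cc1` has one new bond to make, C9-C2, and no bond to break outright. As drawn, from left to right, this step is a 1,5-electrocyclisation of an N-vinyl nitrile imine. The reactant is an open chain of five heavy atoms, running C9, N4, N8, C3, C2. C9 carries a phenyl ring with a fluorine para to the point of attachment, and a triple bond joins C9 to N4. N4 bears a formal positive charge. N8, the next atom along the chain, bears a formal negative charge and holds the vinyl group through C3. C3 carries one hydrogen, and C2, the methylene end of the vinyl group, carries two. The chain ends are C9 and C2, and these are the atoms that the new bond joins. The product is a neutral molecule with a five-membered ring of three carbons and two nitrogens, and C9-C2 is the bond that closes this ring. On the product side C9-N4 is a double bond. N8-C3 rises to a double bond, and C3-C2 drops to a single bond. The formal charges on N4 and N8 are gone. C2 is the one ring atom with no double bond. All energies are electronic energies in the gas phase; the geometries come from B3LYP-D3(BJ)/def2-SVP and stay the same at both levels; by reaction energy is meant the difference between the reactant and the product, each at its lowest located minimum. At M06-2X/def2-TZVP this step's reaction energy is -44.2 kcal/mol; at ωB97M-V/def2-TZVP it is -50.4 kcal/mol: a shift of -6.2 kcal/mol. Within the class, over 133 counted steps, the median shift is -5.8 kcal/mol and eight of ten fall between -6.5 kcal/mol and -5.1 kcal/mol; this step, one of those counted, lies inside that span. Given a further step of the class, the class's rule gives its reaction energy at ωB97M-V/def2-TZVP as the one at M06-2X/def2-TZVP less 5.8 kcal/mol, with a margin of 0.7 kcal/mol, that span's farthest reach from its median; that margin is on the change of level alone. For this step the rule yields -44.2 kcal/mol less 5.8 kcal/mol, that is -50.0 kcal/mol; at ωB97M-V/def2-TZVP the calculation gives -50.4 kcal/mol; 0.4 kcal/mol apart, inside the margin.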